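Student: For the step `C1CC1[N+:9]([BH3-:6])=[CH2:2]>>C1CC1[N:9]([BH2:6])[CH3:2]`, how high is the barrier, how far does it depend on the kind of calculation, and what should I allow for on a next step of this sort?

Tutor: The bonds to make and break are these: H6-C2 forms and B6-H6 breaks. As drawn, from left to right, this step is a hydride shift from boron to carbon in the Lewis adduct of a borane and an imine. The step starts from the Lewis adduct of the borane and the imine, and the B-N bond stays; the saddle point and the path are computed here for that adduct alone, in the gas phase. Start with the reactant, `[BH3-:6][N+:9](=[CH2:2])C1CC1`. Boron B6 carries three hydrogens, H6 among them, and a negative formal charge, and it is joined to N9. Nitrogen N9 carries the positive formal charge, a cyclopropyl ring of three carbons, and a double bond to C2, the methylene end of the imine. C2-N9 drops to a single bond. What is new in the product, `[BH2:6][N:9]([CH3:2])C1CC1`, is a methyl group on N9, made from C2 and H6; B6 now bears two hydrogens, and the formal charges on B6 and N9 are gone. Geometries from B3LYP-D3(BJ)/def2-SVP; on them electronic energies in the gas phase, barriers from the reactant at its lowest located minimum. This step's barrier reads 29.7 kcal/mol at M06-2X/def2-TZVP and 29.3 kcal/mol at ωB97M-V/def2-TZVP, a move by -0.4 kcal/mol. In its class 108 steps are computed alike, median move -0.5 kcal/mol; eight of ten of those steps lie between -0.9 kcal/mol and +0.3 kcal/mol: this step lies inside that span. Little comes from the class's median move, -0.5 kcal/mol, so look to the allowance; the class's median added to the barrier at M06-2X/def2-TZVP estimates the barrier at ωB97M-V/def2-TZVP for a next step computed alike, 0.8 kcal/mol being the allowance: it held in eight of ten or more of these steps. Taken as it is, this step's barrier at M06-2X/def2-TZVP misses the one at ωB97M-V/def2-TZVP by 0.4 kcal/mol; after the median is added the sum, 29.2 kcal/mol, stands 0.1 kcal/mol away, within the allowance. The 108 steps counted include this step.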